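`C/[N+:6]([CH2-:1])=[CH:5]/C.CS[C:9]#[CH:4]`

Across six alkynes that differ only in the group on C9, which computed quantity changes from member to member along with the barrier of ring formation?

The reaction is best read from one drawn case, the methylthio member: `C/[N+:6]([CH2-:1])=[CH:5]/C.CS[C:9]#[CH:4]>>CS[C:9]1=[CH:4][CH2:1][N:6](C)[C@H:5]1C`. On the left stands `[CH2-:1]/[N+:6](C)=[CH:5]\C`, in which N6 carries a formal positive charge, C1 is a methylene end with a formal negative charge, and C5 is double-bonded to N6 and bears a methyl group. This partner is the same in all six members. The other partner, here `[CH:4]#[C:9]SC`, has a triple bond between C9 and C4, with a hydrogen on C4 and the varied group on C9. The product, `CS[C:9]1=[CH:4][CH2:1][N:6](C)[C@H:5]1C`, holds a five-membered ring of N6, C1, C4, C9 and C5. Two bonds form in every member: C5-C9 forms and C1-C4 forms. In the same step C5-N6 drops to a single bond, and C9-C4 is drawn double in the ring. At the transition state of each member the reacting atoms form a ring of five atoms.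

What changes is one group, and it sits directly on C9, the alkyne carbon that bonds to C5. C4, the carbon that bonds to C1, keeps its hydrogen throughout. The six alkynes fall into three pairs by the atom joined to C9. In the methylthio partner and in the ethoxy partner, `[CH:4]#[C:9]OCC`, that atom is sulfur or oxygen, and it carries an alkyl group in turn. In the bromo partner, `[CH:4]#[C:9]Br`, and the chloro partner, `[CH:4]#[C:9]Cl`, a single halogen atom stands on C9. In the methoxymethyl partner, `[CH:4]#[C:9]COC`, and the cyclopropyl partner, `[CH:4]#[C:9]C1CC1`, the atom on C9 is carbon: a methylene carbon that bears an oxygen in the first, a member of a three-carbon ring in the second.

How high are the barriers? For the energies that now enter, unless the sentence names something else, read every energy as electronic energy at ωB97M-V/def2-TZVP on geometries from B3LYP-D3(BJ)/def2-SVP in the gas phase and every barrier as measured from the separated molecules. In the calculation, the lowest barrier in electronic energy above the separated molecules at ωB97M-V/def2-TZVP//B3LYP-D3(BJ)/def2-SVP in the gas phase in the series is -2.8 kcal/mol, for the methylthio member. Against that, the highest barrier in electronic energy above the separated molecules at ωB97M-V/def2-TZVP//B3LYP-D3(BJ)/def2-SVP in the gas phase in the series is 2.9 kcal/mol, for the cyclopropyl member. These barriers span a range of 5.7 kcal/mol between the lowest and the highest value of the barrier in electronic energy above the separated molecules at ωB97M-V/def2-TZVP//B3LYP-D3(BJ)/def2-SVP in the gas phase in the series. Two comparisons place the other four partners, each joining alkynes from different pairs of the grouping above. In the first, the barrier in electronic energy above the separated molecules at ωB97M-V/def2-TZVP//B3LYP-D3(BJ)/def2-SVP in the gas phase for the methoxymethyl member, -0.5 kcal/mol, and that for the chloro member, 0.5 kcal/mol, are about the same. In the second, the barrier in electronic energy above the separated molecules at ωB97M-V/def2-TZVP//B3LYP-D3(BJ)/def2-SVP in the gas phase for the ethoxy member, 1.3 kcal/mol, is higher than that for the bromo member, -0.4 kcal/mol.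

Now the reaction energies. In rising order of the reaction energy in electronic energy between the separate, relaxed molecules of the two sides at ωB97M-V/def2-TZVP//B3LYP-D3(BJ)/def2-SVP in the gas phase: the ethoxy member, -96.1 kcal/mol; the chloro member, -93.7 kcal/mol, and the bromo member, -93.1 kcal/mol, about the same; the methylthio member, -87.9 kcal/mol; the methoxymethyl member, -86.1 kcal/mol; the cyclopropyl member, -84.8 kcal/mol. Does the reaction energy go along with the barrier here?

Among the six members, in six of the eleven pairs that differ in both, the lower barrier in electronic energy above the separated molecules at ωB97M-V/def2-TZVP//B3LYP-D3(BJ)/def2-SVP in the gas phase goes with the lower reaction energy between the separate, relaxed molecules of the two sides, in the other five with the higher: the two do not go one way together.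

The next quantity is a distance at the transition state, the gap between C1 and C4. The optimised structures have a C1-C4 distance of 2.45 Å at the transition state of the methylthio member, a C1-C4 distance of 2.47 Å at the transition state of the methoxymethyl member and a C1-C4 distance of 2.47 Å at the transition state of the cyclopropyl member. The remaining three have a C1-C4 distance of 2.69 Å at the transition state of the chloro member, a C1-C4 distance of 2.71 Å at the transition state of the bromo member and a C1-C4 distance of 2.73 Å at the transition state of the ethoxy member. Does the C1-C4 distance at the transition state go along with the barrier?

Among the six members, in four of the seven pairs that differ in both, the lower barrier in electronic energy above the separated molecules at ωB97M-V/def2-TZVP//B3LYP-D3(BJ)/def2-SVP in the gas phase goes with the shorter C1-C4 distance at the transition state, in the other three with the longer: the two do not go one way together; in four further pairs the barrier differs though that distance does not.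

A further quantity concerns the bonds themselves, and bond orders are Wiberg bond orders in the IAO basis, at B3LYP-D3(BJ)/def2-SVP. How far have the forming bonds come at the saddle point? The transition state is early in all six members. In the calculation, the two forming bonds have made 16% of their change in bond order on average at the transition state of the chloro member; the two forming bonds have made 15% of their change in bond order on average at the transition state of the bromo member; the two forming bonds have made 16% of their change in bond order on average at the transition state of the methylthio member. For the remaining three, the two forming bonds have made 19% of their change in bond order on average at the transition state of the methoxymethyl member; the two forming bonds have made 21% of their change in bond order on average at the transition state of the cyclopropyl member; the two forming bonds have made 17% of their change in bond order on average at the transition state of the ethoxy member.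

How is that change shared between the two bonds? Taken one at a time, C5-C9 stands at 13% of its change in bond order at the transition state of the methylthio member, and C1-C4 stands at 19% of its change in bond order. Among the halogen partners, C5-C9 and C1-C4 are about equally far along at the transition state of the chloro member, and at the transition state of the bromo member, C5-C9 and C1-C4 are about equally far along. For the remaining three, at the transition state of the methoxymethyl member, C1-C4 and C5-C9 are about equally far along; C1-C4 and C5-C9 are about equally far along at the transition state of the cyclopropyl member; C5-C9 and C1-C4 are about equally far along at the transition state of the ethoxy member.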